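Notes on one saddle point, for later use. In `[CH:3]#[N+:1][NH-:5]`, C3 carries one hydrogen and a triple bond to N1, N1 has the positive formal charge, and N5 carries one hydrogen and the negative formal charge. In `CC(C)(C)OC[C:7]#[CH:2]`, C2 is the terminal alkyne carbon with its hydrogen, and C7 carries the methylene group with the tert-butyl ether oxygen on it. The product as drawn is `CC(C)(C)OC[c:7]1[cH:3][n:1][nH:5][cH:2]1`, a ring of five atoms with that methylene group on C7 and a hydrogen on N5.

As drawn, from left to right, this step is a 1,3-dipolar cycloaddition of a nitrile imine to an alkyne.

Reading the two sides against each other, C3-C7 and N5-C2 are the two bonds that form. C3-N1 and C7-C2, triple on the left, sit inside the ring on the right. At the saddle point, the reacting atoms form a ring of five atoms. That saddle point and the minima on both sides were optimised at B3LYP-D3(BJ)/def2-SVP, and every other level in these notes is a single point on those geometries.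

How high is the barrier at the geometry's own level? What does each of the other levels do to that number? And what reaction energy comes out at each?

For the numbers, here the level is B3LYP-D3(BJ)/def2-SVP in the gas phase, energies are told in electronic energy and a barrier is measured from the separated molecules, save where something else is named.

The shifts come in turn, one functional after another and then a second basis set. To begin, going from B3LYP-D3(BJ)/def2-SVP to M06-2X/6-31G(d)//B3LYP-D3(BJ)/def2-SVP, in electronic energy in the gas phase, moves the barrier, counted from the separated molecules, by 0.9 kcal/mol: the two values count as about the same. Next, going from B3LYP-D3(BJ)/def2-SVP to PBE0-D3(BJ)/def2-TZVP//B3LYP-D3(BJ)/def2-SVP, in electronic energy in the gas phase, raises the barrier, counted from the separated molecules, by 1.7 kcal/mol. The third level keeps the basis set of the geometry's own level and changes the functional, and going from B3LYP-D3(BJ)/def2-SVP to ωB97X-D/def2-SVP//B3LYP-D3(BJ)/def2-SVP, in electronic energy in the gas phase, raises the barrier, counted from the separated molecules, by 2.4 kcal/mol. The last level shares the functional of the third and carries another basis set, and going from B3LYP-D3(BJ)/def2-SVP to ωB97X-D/6-311+G(d,p)//B3LYP-D3(BJ)/def2-SVP, in electronic energy in the gas phase, raises the barrier, counted from the separated molecules, by 3.3 kcal/mol.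

Now the barriers themselves, level by level in the same order. The reference number is a 3.7 kcal/mol barrier above the separated molecules, in electronic energy at B3LYP-D3(BJ)/def2-SVP in the gas phase. After it comes a 4.6 kcal/mol barrier above the separated molecules, in electronic energy at M06-2X/6-31G(d)//B3LYP-D3(BJ)/def2-SVP in the gas phase. The calculation then has a 5.4 kcal/mol barrier above the separated molecules, in electronic energy at PBE0-D3(BJ)/def2-TZVP//B3LYP-D3(BJ)/def2-SVP in the gas phase. Next in the row is a 6.1 kcal/mol barrier above the separated molecules, in electronic energy at ωB97X-D/def2-SVP//B3LYP-D3(BJ)/def2-SVP in the gas phase. The row closes with a 7.0 kcal/mol barrier above the separated molecules, in electronic energy at ωB97X-D/6-311+G(d,p)//B3LYP-D3(BJ)/def2-SVP in the gas phase.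

Last come the reaction energies, from the two reactants to the ring, in the same order of levels. The reference entry is a reaction energy that comes to -110.8 kcal/mol between the separate, relaxed molecules of the two sides, in electronic energy at B3LYP-D3(BJ)/def2-SVP in the gas phase. After it stands a reaction energy that comes to -116.9 kcal/mol between the separate, relaxed molecules of the two sides, in electronic energy at M06-2X/6-31G(d)//B3LYP-D3(BJ)/def2-SVP in the gas phase. The calculation then has a reaction energy that comes to -114.7 kcal/mol between the separate, relaxed molecules of the two sides, in electronic energy at PBE0-D3(BJ)/def2-TZVP//B3LYP-D3(BJ)/def2-SVP in the gas phase. Next in the row is a reaction energy that comes to -119.7 kcal/mol between the separate, relaxed molecules of the two sides, in electronic energy at ωB97X-D/def2-SVP//B3LYP-D3(BJ)/def2-SVP in the gas phase. The row closes with a reaction energy that comes to -112.7 kcal/mol between the separate, relaxed molecules of the two sides, in electronic energy at ωB97X-D/6-311+G(d,p)//B3LYP-D3(BJ)/def2-SVP in the gas phase.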